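I am looking at `C[n:1]1[n:6][n:4][c:2](-c2ccccc2-c2ccccc2F)[n:5]1>>C[N-:1][N+:5]#[C:2]c1ccccc1-c1ccccc1F.[N:6]#[N:4]`: which bonds have to be made and broken here?

The step drawn here, read from left to right, is a loss of dinitrogen from a 2,5-disubstituted tetrazole to a nitrile imine.

Start with the bonds, and take them by their labels. C2-N4 breaks and N1-N6 breaks. These are the two bonds that are lost, and both lie in the ring of the reactant. No bond forms between atoms that were apart in the reactant: each of the other two changes joins atoms that are already neighbours. C2-N5 rises to a triple bond, and N6-N4 rises to a triple bond as well.

Now look at what carries those bonds. The reactant is a five-membered ring of four nitrogens and one carbon. Going round it from N1, the atoms run N1, N6, N4, C2, N5, and back to N1. N1 carries a methyl group. C2 carries an aryl group: a benzene ring with a second benzene ring on the position next to the point of attachment, and that second ring has a fluorine on the carbon next to the link between the two rings. N6, N4 and N5 carry no substituent. None of the bonds of the aryl group is among the bonds that change.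

The drawn products are two molecules. N6 and N4 make up dinitrogen, with nothing else attached. The other product is an open chain in which N1 and N5 are still neighbours: N1 keeps its methyl group and now bears a formal negative charge, N5 bears a formal positive charge, and C2 keeps its aryl group at the end of the chain.

Both barriers count from the reactant at its lowest located minimum, at B3LYP-D3(BJ)/def2-SVP in the gas phase, with geometries and harmonic frequencies of that level; in this class one molecule passes through the saddle point.

Vibrations keep half a quantum each even at absolute zero: the zero-point energy; its change on the way to the saddle point goes into the barrier.

The barrier goes from 42.1 kcal/mol in electronic energy to 38.4 kcal/mol with zero-point energy: by -3.7 kcal/mol.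

In the 197 reactions counted for this class the median correction is -3.7 kcal/mol, four in five from -3.9 kcal/mol to -3.6 kcal/mol.

Among these reactions a correction of -3.7 kcal/mol brought the electronic barrier to the one with zero-point energy, within a margin of 0.2 kcal/mol, in at least four cases in five.

For this reaction the median correction gives 38.4 kcal/mol, the computed barrier 38.4 kcal/mol: a gap of 0.0 kcal/mol, inside the margin.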